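Every bond stays in place across this step, and the start and the end share one drawing: `COc1ccc2nc(-c3c[c:6]([CH3:8])[c:3](-[n:4]4[n:9]nn[c:10]4-[c:2]4cc(OC)c(OC)c(OC)[cH:5]4)[cH:7]c3)sc2c1`. We begin at the left of the board with a benzothiazole bearing a methoxy group on its benzene part. Its thiazole carbon holds a central benzene ring, and that ring holds a methyl group at C6. At C3 the same ring holds a tetrazole through its nitrogen N4. The tetrazole carbon C10 sits beside N4 and carries, through C2, an aryl ring with methoxy groups. All of these connections are the same on both sides of the board.

Coordinates and energies were produced by the neural network potential OrbMol v2. We mark N4-C3 as the moving part, the single bond between the tetrazole and the central benzene ring. The step is a rotation about the bond that joins two aromatic rings, through the plane. We take up the coloured chalk. Next to the axis, C6 bears a methyl group, C7 bears a hydrogen, C10 bears an aryl ring and N9 is bare.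

The drawing leaves several things open. Which atoms have to pass each other as the tetrazole swings through? How far out of line do the rings stand at the start? How tight does the edge with C10 get at the saddle point, and how does the edge with N9 compare? Does the aryl ring on C10 stay still during the swing? How high is the climb, and do the two ends come out level?

We take the geometry first. Going through the plane brings C10 past C7 and N9 past C6. At the start the twist of one ring against the other is about 70°, at the saddle point 0°, at the end about 70°. The torsion angle C10-N4-C3-C6 is 180° at the saddle point. We check the bond itself and the angle at N4. At the start N4-C3 is 1.43 Å, at the saddle point 1.44 Å, at the end 1.43 Å. The angle C10-N4-C3 moves from 130° through 133° at the saddle point to 130°. We keep H7 on C7 and H8 on the methyl group of C6 in view. At the saddle point, where C10 meets C7, C2···H7 is down to 2.25 Å. On the edge where N9 faces C6, the closest contact at the saddle point is N9···H8 at 2.51 Å. The aryl ring on C10 comes back into the story. A turn about C10-C2 comes with the motion.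

We change colour for the energies. The potential approximates ωB97M-V/def2-TZVPD. We write the energy scale down the side of the board. Barriers start from the first minimum, in gas-phase electronic energy, unless noted. The passage costs a 9.4 kcal/mol barrier in electronic energy. The path started from one starting conformer. Beside it we write 10.5 kcal/mol as the free energy of activation at 298 K (Grimme's treatment of low modes). We close the loop on the two ends. The end minus the start comes to 0.0 kcal/mol in electronic energy, and the two count as level. In free energy at 298 K, end minus start is -0.1 kcal/mol. One limit stays on the board. Only this passage was computed, not the one that brings C10 past C6.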